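`COCS(=O)(=O)[N:4]=[S@:6](C)[CH2:9][C:5](C)=[CH2:8]`

C8-N4 has to form and C9-S6 has to break in `COCS(=O)(=O)[N:4]=[S@:6](C)[CH2:9][C:5](C)=[CH2:8]>>COCS(=O)(=O)[N:4]([CH2:8][C:5](C)=[CH2:9])[S:6]C`. The step drawn here, read from left to right, is a [2,3] rearrangement of an allyl sulfilimine to an N-allyl sulfenamide.

I go through the atoms one at a time. In the reactant, N4 is doubly bonded to S6 and also carries the sulfonyl group with its methoxymethyl arm. S6 holds a methyl group and C9. C9 is a methylene joined to C5. C5 bears a methyl group and a double bond to C8, a methylene end. In the product, N4 carries C8, S6 and the sulfonyl group. S6 keeps its methyl group. C5-C9 rises to a double bond. C8-C5 drops to a single bond, and so does N4-S6. That settles what the structures alone can tell me, and now I need energies.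

I start with the structures behind them. The saddle point and the minima on both sides were optimised at B3LYP-D3(BJ)/def2-SVP. I then take M06-2X/def2-TZVP and ωB97M-V/def2-TZVP as single points on those same structures. How high is the saddle point above the reactant? How far does that height shift from one level to the next? And what happens to the reaction energy?

What follows is electronic energy at B3LYP-D3(BJ)/def2-SVP in the gas phase, with each barrier counted from the reactant at its lowest located minimum, wherever nothing else is named. I take the shifts in turn, beginning with the first single-point level. Going from B3LYP-D3(BJ)/def2-SVP to M06-2X/def2-TZVP//B3LYP-D3(BJ)/def2-SVP, in electronic energy in the gas phase, raises the barrier, counted from the reactant at its lowest located minimum, by 11.1 kcal/mol. Now the second one. Going from B3LYP-D3(BJ)/def2-SVP to ωB97M-V/def2-TZVP//B3LYP-D3(BJ)/def2-SVP, in electronic energy in the gas phase, raises the barrier, counted from the reactant at its lowest located minimum, by 13.5 kcal/mol.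

With the shifts in hand, I write down the barriers themselves, keeping the same order. One set of structures, the saddle point and the minima on both sides as optimised at B3LYP-D3(BJ)/def2-SVP, gives a barrier in electronic energy above the reactant at its lowest located minimum in the gas phase of 11.5 kcal/mol at B3LYP-D3(BJ)/def2-SVP, 22.6 kcal/mol at M06-2X/def2-TZVP and 25.0 kcal/mol at ωB97M-V/def2-TZVP.

The reaction energy is still open, and I go through the levels in that order once more. The step starts with a -29.4 kcal/mol reaction energy in electronic energy between the reactant and the product, each at its lowest located minimum at B3LYP-D3(BJ)/def2-SVP in the gas phase. The next single point brings a -20.1 kcal/mol reaction energy in electronic energy between the reactant and the product, each at its lowest located minimum at M06-2X/def2-TZVP//B3LYP-D3(BJ)/def2-SVP in the gas phase. The remaining one brings a -18.3 kcal/mol reaction energy in electronic energy between the reactant and the product, each at its lowest located minimum at ωB97M-V/def2-TZVP//B3LYP-D3(BJ)/def2-SVP in the gas phase.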